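Question: for the transfer of an alkynyl group and a hydrogen from an alcohol to an imine, `[H]/[N:1]=[CH:2]\C.C#[C:8][CH:5](C)[OH:4]>>C[CH:5]=[O:4].C#[C:8][CH:2](C)[NH2:1]`, how high is the barrier and what does the transition state look like?

The forecaster could see the drawn structures, the list of changing bonds, the level and the medium; it saw no energy, no length and no bond order from the calculation. To fix the names, partner A is `C#[C:8][CH:5](C)[OH:4]`, which bears O4, C5, H4 and C8, and partner B is `[H]/[N:1]=[CH:2]\C`, which bears N1 and C2. The drawings show what has to happen. C8-C2 forms and H4-N1 forms. C5-C8 breaks and O4-H4 breaks. The products are `C[CH:5]=[O:4]` and `C#[C:8][CH:2](C)[NH2:1]`. The six reacting atoms N1, C2, C8, C5, O4 and H4 make up a ring at the transition state.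

The forecaster reasoned that a carbon group moving between two carbon centres would have to bridge both at once. It thought that the linear alkynyl carbon should migrate more readily than other carbon groups. It nevertheless expected a high barrier, because one carbon-carbon bond would have to be given up and another made with no metal to help. The forecaster judged the step to be close to balanced in energy, and it expected the transition state to lie midway for that reason. Both partial carbon-carbon bonds should then be markedly stretched. The forecaster argued that the forming one should be somewhat longer than the breaking one, since the breaking bond would start out whole and the new one would be made at a secondary carbon.

Now the calculation, beginning with geometry. For the new carbon-carbon bond, the optimised saddle point has C8-C2 measuring 1.91 Å at the transition state, against C8-C2 measuring 1.48 Å at the product end of the path. The blind forecast of 2.25 Å for C8-C2 at the transition state came out 0.34 Å too long. The old carbon-carbon bond starts with C5-C8 measuring 1.48 Å at the reactant end of the path, and the saddle point shows C5-C8 measuring 1.71 Å at the transition state. On this second distance, the forecast of 2.10 Å for C5-C8 came out 0.39 Å too long. The hydrogen sits between its two neighbours with O4-H4 measuring 1.41 Å and H4-N1 measuring 1.11 Å. The structure has a single imaginary frequency of 660i cm-1, and within that mode O4-H4 makes up 49% of the stretching of the four forming and breaking bonds in the imaginary mode.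

How far has each bond come? Throughout, bond orders are Wiberg bond orders in the IAO basis and charges are IAO charges, at B3LYP-D3(BJ)/def2-SVP. For the hydrogen transfer, O4-H4 has covered 70% of the way to its product bond order at the transition state and H4-N1 has covered 68% of the way to its product bond order. For the carbon transfer, C8-C2 has covered 48% of the way to its product bond order and C5-C8 has covered 31% of the way to its product bond order. Over all of them, the four forming and breaking bonds have made 54% of their change in bond order on average. As to where the saddle point lies, the blind forecast that the transition state would be central holds: the saddle point is central.

What remains is the height. The convention is this: barriers are counted from the separated molecules; unless something else is named they are given in electronic energy, in the gas phase, at ωB97M-V/def2-TZVP//B3LYP-D3(BJ)/def2-SVP. Splitting the height into its parts at the level of the geometry, the 76.0 kcal/mol of electronic energy to distort partner A, the 17.1 kcal/mol of electronic energy to distort partner B and the electronic interaction energy of -62.7 kcal/mol between them add up to the barrier of 30.4 kcal/mol in electronic energy above the separated molecules at B3LYP-D3(BJ)/def2-SVP in the gas phase. The balance between the two sides appears as a reaction energy in electronic energy between the separate, relaxed molecules of the two sides at ωB97M-V/def2-TZVP//B3LYP-D3(BJ)/def2-SVP in the gas phase that comes to -7.9 kcal/mol. At this level, the step is more downhill than the near balance that the forecaster expected. A second functional on the same geometry yields a barrier in electronic energy above the separated molecules at M06-2X/def2-TZVP//B3LYP-D3(BJ)/def2-SVP in the gas phase that comes to 41.1 kcal/mol. The reference value is a barrier in electronic energy above the separated molecules at ωB97M-V/def2-TZVP//B3LYP-D3(BJ)/def2-SVP in the gas phase that comes to 41.8 kcal/mol. The blind forecast of 39.0 kcal/mol for the barrier in electronic energy above the separated molecules at ωB97M-V/def2-TZVP//B3LYP-D3(BJ)/def2-SVP in the gas phase came out 2.8 kcal/mol too low.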